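`Fc1ccccc1[C:7]#[N+:6][S-:9].C[C:3](C=O)=[CH2:4]`

Both reactions use the same partner, `Fc1ccccc1[C:7]#[N+:6][S-:9]`: a fluorinated aryl ring on C7, then the chain C7, N6, S9, drawn with a positive charge on N6 and a negative charge on S9. The other partner is an alkene with a methylene end, C4, and a substituted end, C3. C3 carries a methyl group in both members. Its second group is what varies: a formyl group in `[CH2:4]=[C:3](C)C=O`, a methyl group in `C=C(C)C`.

Two bonds form, C7-C4 and S9-C3, so the varied group sits on an atom that gains a bond. The double bond C4-C3 drops to a single bond, and the triple bond C7-N6 ends up as the double bond of the new ring. Each product, `C[C@]1(C=O)CC(c2ccccc2F)=NS1` and `CC1(C)CC(c2ccccc2F)=NS1`, is a five-membered ring.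

What should the change do to the barrier? The forecaster reasoned that a formyl group conjugated with the double bond would pull electron density out of the alkene and lower its empty orbital. It reasoned that the filled orbital of the dipole would then interact strongly with that empty orbital. A second methyl group was thought to do the opposite, by weakly donating, raising the empty orbital and weakening the main interaction. The forecaster expected the formyl member to have the lower barrier. The forecaster guessed a size for the gap as well.

Unless something else is named, an energy here is an electronic energy at ωB97M-V/def2-TZVP on geometries from B3LYP-D3(BJ)/def2-SVP in the gas phase, and a barrier is counted from the separated molecules. The blind forecast that the formyl member would have the lower barrier holds: the barrier in electronic energy above the separated molecules at ωB97M-V/def2-TZVP//B3LYP-D3(BJ)/def2-SVP in the gas phase for the methyl member, 11.5 kcal/mol, is higher than that for the formyl member, 8.4 kcal/mol. On the size of the gap, the blind forecast of 4.0 kcal/mol for the gap by which the formyl member would lie below the other, both barriers taken in electronic energy above the separated molecules at ωB97M-V/def2-TZVP//B3LYP-D3(BJ)/def2-SVP in the gas phase, came out 0.9 kcal/mol too large, which counts as a hit. In the calculation, the barrier in electronic energy above the separated molecules at ωB97M-V/def2-TZVP//B3LYP-D3(BJ)/def2-SVP in the gas phase of the formyl member lies 3.1 kcal/mol below that of the methyl member.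

What do the two transition states look like? By bond order is meant the Wiberg bond order in the IAO basis, by charge the IAO charge, at B3LYP-D3(BJ)/def2-SVP. The varied group stands on C3, and the forming bond at that atom is S9-C3. In the optimised structures, S9-C3 at the transition state of the methyl member, 2.83 Å, is shorter than that bond at the transition state of the formyl member, 2.87 Å.

The other forming bond is C7-C4, at the methylene end, one atom away from the varied group. The two members are about the same in the C7-C4 distance and the charge on C7, all at the transition state. The transition state is early in both members.

Where does each step end? Computed from the relaxed molecules, the reaction energy in electronic energy between the separate, relaxed molecules of the two sides at ωB97M-V/def2-TZVP//B3LYP-D3(BJ)/def2-SVP in the gas phase for the methyl member, -51.9 kcal/mol, is lower than that for the formyl member, -49.7 kcal/mol. With the method that supplied the geometries, the barrier in electronic energy above the separated molecules at B3LYP-D3(BJ)/def2-SVP in the gas phase for the formyl member, 3.2 kcal/mol, is lower than that for the methyl member, 6.7 kcal/mol.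

Now the charges on the reacting atoms. At the sulfur end of the chain, the charge on S9 at the transition state of the methyl member, 0.01 e, is more negative than that at the transition state of the formyl member, 0.07 e. On C3, the atom that carries the varied group, the charge on C3 at the transition state of the methyl member, 0.06 e, is more positive than that at the transition state of the formyl member, -0.02 e. At the methylene end, the charge on C4 at the transition state of the formyl member, -0.29 e, is more positive than that at the transition state of the methyl member, -0.33 e.

Does the charge on C4 go along with the barrier in this pair?

In this pair the lower barrier in electronic energy above the separated molecules at ωB97M-V/def2-TZVP//B3LYP-D3(BJ)/def2-SVP in the gas phase goes with the less negative charge on C4 at the transition state.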